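Each nitrogen of the carbodiimide `C[N:1]=[C:7]=[N:5]C`, N1 and N5, carries a methyl group, and the two nitrogens flank the central carbon C7. In the carboxylic acid `C1COC([C:10](=[O:8])[OH:2])O1`, the carboxyl carbon C10 holds the carbonyl oxygen O8 and the hydroxyl oxygen O2, which bears H2; its third neighbour is a carbon of a saturated ring of five atoms, in which two oxygens flank that carbon and a two-carbon bridge joins the oxygens. The product side is one molecule, `C[NH:1]/[C:7](=[N:5]/C)[O:8][C:10](C1OCCO1)=[O:2]`. As drawn, from left to right, this step is an addition of a carboxylic acid to a carbodiimide over a ring of six, giving the O-acylisourea. Two bonds form and one breaks. The O2-H2 bond breaks, and H2 passes to N1, where the new bond N1-H2 forms. The new bond C7-O8 joins the carbonyl oxygen of the acid to the central carbon. N1-C7 drops to a single bond, and N1 in the product carries its methyl group, the former H2 and C7. O8-C10 drops to a single bond, and O8 bridges C7 and C10. C10-O2 rises to a double bond, and O2, the hydroxyl oxygen of the acid, is the carbonyl oxygen of the product. In the product, C7 is double-bonded to N5 and single-bonded to N1 and O8. The comparison is of electronic energies in the gas phase; a reaction energy is the difference between the separate, relaxed molecules of the two sides; both levels are run on one set of geometries, from B3LYP-D3(BJ)/def2-SVP. For this step the calculation gives a reaction energy of -21.1 kcal/mol at B3LYP-D3(BJ)/def2-SVP and of -19.1 kcal/mol at ωB97M-V/def2-TZVP: a shift of +2.0 kcal/mol. Over 49 counted steps of this class, the median shift is +2.3 kcal/mol, with eight of ten between +2.0 kcal/mol and +3.1 kcal/mol; this step is among those counted and lies at the lower end of that span. For a further step of this class, the class's rule gives its reaction energy at ωB97M-V/def2-TZVP as the one at B3LYP-D3(BJ)/def2-SVP plus 2.3 kcal/mol, with a margin of 0.8 kcal/mol, that span's farthest reach from its median; such a margin covers the move from one level to the other and says nothing of the error left at the second. For this step the rule yields -21.1 kcal/mol plus 2.3 kcal/mol, that is -18.8 kcal/mol; the calculation at ωB97M-V/def2-TZVP has -19.1 kcal/mol; the difference, 0.3 kcal/mol, is inside the margin.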